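A: The forecaster pictured six atoms in one cyclic array the moment it saw the two structures.

B: Which structures?

A: The step as drawn is `CCOC(=O)[C:6]([O:8][CH2:3][CH:4]=[CH2:2])=[CH2:5]>>CCOC(=O)[C:6](=[O:8])[CH2:5][CH2:2][CH:4]=[CH2:3]`.

B: Read the atoms off for me.

A: O8 is bonded to C6 and to C3. C6 carries the ester group and a double bond to C5, while C3 leads through C4 to a terminal double bond, C4-C2. On the product side C5-C2 is a new bond and O8-C3 is lost. C6-O8 and C3-C4 are drawn as double bonds there, and C5-C6 and C4-C2 as single bonds. O8, C6 and C5 on one side and C3, C4 and C2 on the other make up the six atoms.

The step drawn here, read from left to right, is a Claisen-type [3,3]-sigmatropic rearrangement of an allyl vinyl or allyl aryl ether, sulfide or amine.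

B: What part did the forecaster give the ester group?

A: The forecaster reasoned that the ester group on C6 should stabilise negative character on the oxygen-bearing fragment during the stretch of O8-C3. It expected that group to lower the barrier somewhat against an unsubstituted allyl vinyl ether.

B: And the ring shape? The path in question runs through a boat.

A: The forecaster thought a boat would suffer from eclipsing of the two fragments and from poor alignment of the pi orbitals. It judged that a boat barrier should lie above a chair barrier for the same system. The forecaster inferred its figure for the barrier from those two effects.

B: What did it picture for the geometry?

A: The forecaster expected a long forming bond C5-C2. It expected O8-C3 to be stretched past a normal single bond. The forecaster assumed that each bond would be about equally far through its change. It expected a central transition state.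

B: Then to the calculation. How high is the climb?

A: For the energies, the level is ωB97M-V/def2-TZVP//B3LYP-D3(BJ)/def2-SVP in the gas phase and the energies are given in enthalpy, unless something else is named; a barrier is counted from the minimum at the reactant end of the path. On the geometries optimised at B3LYP-D3(BJ)/def2-SVP, the saddle point's and those of the minima on both sides, the barrier in enthalpy above the minimum at the reactant end of the path in the gas phase comes to 27.0 kcal/mol at B3LYP-D3(BJ)/def2-SVP, 31.7 kcal/mol at ωB97X-D/6-311+G(d,p), 34.1 kcal/mol at ωB97X-D/def2-SVP, 32.7 kcal/mol at ωB97X-D/def2-TZVP and 32.5 kcal/mol at ωB97M-V/def2-TZVP. The blind forecast of 32.0 kcal/mol for the barrier in enthalpy above the minimum at the reactant end of the path at ωB97M-V/def2-TZVP//B3LYP-D3(BJ)/def2-SVP in the gas phase lies 0.5 kcal/mol under the calculated value and counts as a hit.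

B: And the far end of the path?

A: The two minima are separated by a reaction energy of -16.5 kcal/mol in enthalpy between the minima at the two ends of the path at ωB97M-V/def2-TZVP//B3LYP-D3(BJ)/def2-SVP in the gas phase.

B: What marks the saddle point itself?

A: It carries a single imaginary frequency of 418i cm-1, and the path has a single stage.

B: Take the breaking bond.

A: The optimised reactant has an O8-C3 distance of 1.42 Å at the reactant end of the path. The saddle point has an O8-C3 distance of 1.98 Å at the transition state. The forecast of 2.00 Å for O8-C3 is 0.02 Å longer than the calculated value and counts as a hit.

B: Now the new bond.

A: The product has a C5-C2 distance of 1.54 Å at the product end of the path. The saddle point has a C5-C2 distance of 2.38 Å at the transition state. The forecast of 2.25 Å for C5-C2 is 0.13 Å shorter than the calculated value and counts as a hit.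

B: Which bond orders go with those two distances?

A: First the convention: charges are IAO charges and bond orders are Wiberg bond orders in the IAO basis, at B3LYP-D3(BJ)/def2-SVP. The saddle point has a C5-C2 bond order of 0.31 at the transition state and an O8-C3 bond order of 0.38.

B: And the bonds between them in the ring?

A: The optimised saddle point has a C6-O8 bond order of 1.41 and a C3-C4 bond order of 1.42. Beside these stand a C5-C6 bond order of 1.46 and a C4-C2 bond order of 1.53.

B: In what sequence do the two main bonds move?

A: Along the path O8-C3 changes before C5-C2, and the saddle point has a synchronicity of 0.68 at the transition state.

B: How far along is each?

A: C5-C2 has made 31% of its change in bond order at the transition state, and O8-C3 has made 59% of its change in bond order. The two bonds are less evenly advanced than the forecaster assumed, with O8-C3 ahead. On average the two forming and breaking bonds stand at 45% of their change in bond order. The blind forecast that the transition state would be central holds: the transition state is central.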